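What can be read off the drawing alone? The reactant `O[c:9]1[cH:2][cH:5][n:4][nH]1` is a five-membered ring with two neighbouring nitrogens. C9 carries the hydroxyl group and is joined on one side to the nitrogen that bears a hydrogen and on the other to C2. N4 sits beyond that nitrogen and is joined to C5, which in turn is joined to C2. With labels the step is `O[c:9]1[nH][n:4][cH:5][cH:2]1>>O[C:9]12N[N:4]1[CH:5]=[CH:2]2`. One new bond is drawn: C9-N4 forms, across the ring. In the product `O[C:9]12[CH:2]=[CH:5][N:4]1N2` C9, N4 and the nitrogen between them make a ring of three atoms, and C9, N4, C5 and C2 make a ring of four atoms that keeps one double bond. No bond is drawn as broken.

What would one make of this without a calculation? The forecaster reasoned that the delocalized ring would be cut down to one isolated double bond, and that the stabilization of the planar ring would be given up entirely. It reasoned that two small fused rings, one holding the nitrogen-nitrogen bond, should be costly to build, and that the hydroxyl group on C9 could not offset this. The forecaster concluded that the step should be strongly uphill, with a barrier expected above ordinary pericyclic values. The forecaster inferred that the transition state should be late. It reasoned that the path should run in one stage, since only one bond forms and no geometry like an intermediate could intervene.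

Two conventions have to be fixed ahead of any number. On the energies, what follows is electronic energy at B3LYP-D3(BJ)/def2-SVP in the gas phase wherever nothing else is named, with each barrier counted from the minimum at the reactant end of the path. On the bonding, bond orders are Wiberg bond orders in the IAO basis and charges are IAO charges.

Where do C9 and N4 stand at the start of the stretch, and what has been paid there? The calculation gives that at 4% of the stretch of the path in which the bonds change the electronic energy at B3LYP-D3(BJ)/def2-SVP in the gas phase is 89.1 kcal/mol above the minimum at the reactant end of the path, with C9-N4 at 1.98 Å (bond order 0.19).

How high is the top? The calculation gives a barrier of 97.0 kcal/mol in electronic energy above the minimum at the reactant end of the path at B3LYP-D3(BJ)/def2-SVP in the gas phase. A second treatment of the same geometries gives a barrier of 91.6 kcal/mol in electronic energy above the minimum at the reactant end of the path at ωB97M-V/def2-TZVP//B3LYP-D3(BJ)/def2-SVP in the gas phase. On the height, the blind forecast of 72.0 kcal/mol for the barrier in electronic energy above the minimum at the reactant end of the path at B3LYP-D3(BJ)/def2-SVP in the gas phase came out 25.0 kcal/mol too low.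

Where along the stretch is that top? By the calculation, the transition state comes at 41% of the stretch of the path in which the bonds change. For the new bond itself, C9-N4 reaches half of its change at 44% of that stretch. On the position, the blind forecast that the transition state would be late does not hold: judged by how far the bond changes have come, the transition state is central.

What remains to be looked at beyond the top is the same pair of atoms and the energy there. The calculation gives that at 78% of the stretch of the path in which the bonds change the electronic energy at B3LYP-D3(BJ)/def2-SVP in the gas phase is 91.2 kcal/mol above the minimum at the reactant end of the path, with C9-N4 at 1.61 Å (bond order 0.77).

Does anything interrupt the path between its two ends? On its shape, the blind forecast that the path would run in one stage holds: the path has a single stage.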